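`O=C1CC[N+:5](=[CH2:1])[N-:7]1.Fc1cccc(C[C:2]#[CH:6])c1`

Bonds to make: C1-C2 and N7-C6, both new in `O=C1CC[N+:5](=[CH2:1])[N-:7]1.Fc1cccc(C[C:2]#[CH:6])c1>>O=C1CC[N:5]2[CH2:1][C:2](Cc3cccc(F)c3)=[CH:6][N:7]12`. Nothing drawn breaks outright. C1-N5 is double on the left and single on the right. C2-C6 is triple on the left and double on the right.

The step drawn here, read from left to right, is a 1,3-dipolar cycloaddition of an azomethine imine to an alkyne.

Reading the left partner atom by atom: it is a five-membered ring holding a carbonyl group, two methylene groups and two adjacent nitrogens. N5 carries the formal plus charge and the exocyclic methylene C1. N7 carries the formal minus charge and sits next to the carbonyl carbon. The alkyne is terminal: C6 bears its one hydrogen, and C2 bears a methylene link to a benzene ring with a fluorine meta to that link. C2 and C6 are the two alkyne carbons, and C1 and N7 are the two atoms of the left partner that take them on. N5 sits between C1 and N7 and gains no new bond. So C1 must meet the substituted carbon C2, and N7 the terminal carbon C6.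

The product is two five-membered rings sharing a nitrogen-nitrogen bond. The fluorobenzyl group ends up on C2, next to the methylene C1, and the remaining alkene hydrogen sits on C6, bonded to N7.

Now the path. Note to self: what follows is electronic energy at B3LYP-D3(BJ)/def2-SVP in the gas phase, with each barrier counted from the complex of the two partners, wherever nothing else is named. Also: bond orders are Wiberg bond orders in the IAO basis.

The atoms to watch are C1, C2, N7 and C6, and at 2% of the stretch of the path in which the bonds change, the electronic energy at B3LYP-D3(BJ)/def2-SVP in the gas phase is 8.1 kcal/mol above the complex of the two partners, with C1-C2 at 2.70 Å (bond order 0.06), N7-C6 at 2.54 Å (0.06).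

Where does the transition state lie? The transition state is reached at 37% of the stretch of the path in which the bonds change.

What separates C1 from C2 and N7 from C6 at that spot? At 37% of the stretch of the path in which the bonds change, the electronic energy at B3LYP-D3(BJ)/def2-SVP in the gas phase is 16.3 kcal/mol above the complex of the two partners, with C1-C2 at 2.19 Å (bond order 0.34), N7-C6 at 2.23 Å (0.28).

How far have the bond changes come there? Judged by how far the bond changes have come at the transition state, 30% on average (under 40% early, over 60% late), the transition state is early; the per cent of the stretch says where it lies on the way, which is another measure.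

How high is the barrier? The calculation finds a barrier of 16.3 kcal/mol in electronic energy above the complex of the two partners at B3LYP-D3(BJ)/def2-SVP in the gas phase. Right beside it stands a barrier of 18.6 kcal/mol in electronic energy above the complex of the two partners at ωB97M-V/def2-TZVP//B3LYP-D3(BJ)/def2-SVP in the gas phase.

The path runs in one stage.

Back to C1, C2, N7 and C6: at 99% of the stretch of the path in which the bonds change, the electronic energy at B3LYP-D3(BJ)/def2-SVP in the gas phase is 35.6 kcal/mol below the complex of the two partners, with C1-C2 at 1.53 Å (bond order 0.98), N7-C6 at 1.50 Å (1.00).

At 99% of that stretch the path is not yet at its end: the energy there lies 14.9 kcal/mol above the minimum at the product end of the path. The computed step has a -50.5 kcal/mol reaction energy in electronic energy between the minima at the two ends of the path at B3LYP-D3(BJ)/def2-SVP in the gas phase.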